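What could a forecaster see before any calculation? It had the structures and the bonds that change, and nothing computed: no energy, no length, no bond order. The step as drawn is `N#Cc1cccc([C:3]2=[CH:5][CH2:2][O:7][S@:9](=O)[CH2:4]2)c1>>N#Cc1cccc([C:3]([CH:5]=[CH2:2])=[CH2:4])c1.O=[S:9]=[O:7]`. As drawn, from left to right, this step is a retro-hetero-Diels-Alder loss of sulfur dioxide from a sultine to a diene.

What does the drawing settle by itself? The six-membered ring runs from C3 through C5, C2, O7, S9 and C4 back to C3, with a double bond between C3 and C5. C3 bears the aromatic ring with its cyano group, and S9 carries a second oxygen outside the ring. C4-S9 and C2-O7 break. C3-C5 drops to a single bond, C4-C3 and C5-C2 each rise to a double bond, and O7-S9 rises to a double bond in the departing sulfur dioxide. The drawing leaves three things open: how long the two breaking bonds are at the saddle point, how high that point stands, and where it lies on the path.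

The forecaster reasoned that C2-O7 was the shorter and stiffer bond in the reactant. It argued that growing double-bond character between oxygen and sulfur and polarization toward oxygen should assist that cleavage. It guessed a single length for this bond at the saddle point. The forecaster reasoned that C4-S9 was the longer and softer bond. It expected the stretch in absolute terms to be greater there, and it guessed a length for that bond too. The forecaster thought the aryl group on C3 would conjugate with the forming double bond and slightly lower the barrier. It guessed one value for that barrier in free energy. The forecaster pictured both bonds as substantially but not fully broken at the saddle point. It expected the diene to be only partly formed there, and it concluded that the transition state should be central.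

Each of these claims needs its own number, and the lengths can be tested straight away. How far does the carbon-sulfur bond stretch? The calculation starts from C4-S9 measuring 1.85 Å at the reactant end of the path and arrives at C4-S9 measuring 2.31 Å at the transition state. The forecast of 2.45 Å for C4-S9 is 0.14 Å longer than the calculated value and counts as a hit.

The carbon-oxygen bond needs the same two numbers. The path opens with C2-O7 measuring 1.43 Å at the reactant end of the path and comes to C2-O7 measuring 1.97 Å at the transition state. The forecast of 2.05 Å for C2-O7 is 0.08 Å longer than the calculated value and counts as a hit. The guess that the stretch in absolute terms would be greater for C4-S9 does not hold: C2-O7 lengthens more.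

Is this point a true saddle, and what moves there? The optimised structure has a single imaginary frequency of 386i cm-1. Of the stretching of the two breaking bonds in the imaginary mode, C2-O7 makes up 77%.

Next comes the question of height, and a figure means nothing until its reference is fixed. Barriers are counted from the minimum at the reactant end of the path; unless something else is named they are given in free energy (low modes after Grimme, 1 M), in the gas phase, at ωB97M-V/def2-TZVP//B3LYP-D3(BJ)/def2-SVP. The transition state computed for this step is the exo one; the endo one lies lower in energy. What separates the two ends of the path? The step carries a reaction energy of 0.7 kcal/mol in free energy (low modes after Grimme, 1 M) between the minima at the two ends of the path at ωB97M-V/def2-TZVP//B3LYP-D3(BJ)/def2-SVP in the gas phase. The climb to the saddle point comes out as a barrier of 24.0 kcal/mol in free energy (low modes after Grimme, 1 M) above the minimum at the reactant end of the path at ωB97M-V/def2-TZVP//B3LYP-D3(BJ)/def2-SVP in the gas phase. The blind forecast of 26.0 kcal/mol for the barrier in free energy (low modes after Grimme, 1 M) above the minimum at the reactant end of the path at ωB97M-V/def2-TZVP//B3LYP-D3(BJ)/def2-SVP in the gas phase lies 2.0 kcal/mol over the calculated value and counts as a hit.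

One question remains: where on the path does the saddle point lie? Lengths from different kinds of bond are hard to compare, and what has to be known is how much of each bond remains. The charges are IAO charges and the bond orders are of Wiberg's kind, in the IAO basis, at B3LYP-D3(BJ)/def2-SVP. The bond order of C4-S9 at the transition state, 0.41, and that of C2-O7, 0.40, are about the same. The carbons of the ring show a C4-C3 bond order of 1.37 at the transition state, a C5-C2 bond order of 1.42 and a C3-C5 bond order of 1.38. Between oxygen and sulfur stands an O7-S9 bond order of 1.12. Measured against the two ends of the path, C4-S9 has made 54% of its change in bond order, and C2-O7 has made 59% of its change in bond order. The two breaking bonds have made 56% of their change in bond order on average. The blind forecast that the transition state would be central holds: the saddle point is central.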